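`C/[N:4]=[C:7](\C(F)(F)F)[CH-:5][N+:6]#[C:8]C1CC1`

The bond to be made is C8-N4, and no bond is broken outright: `C/[N:4]=[C:7](\C(F)(F)F)[CH-:5][N+:6]#[C:8]C1CC1>>C[n:4]1[c:7](C(F)(F)F)[cH:5][n:6][c:8]1C1CC1`.

As drawn, from left to right, this step is a ring closure of a C-imidoyl nitrile ylide to an imidazole.

What is the reactant? It is an open chain of five atoms, N4, C7, C5, N6 and C8, with its two ends unbonded to each other. N4 carries a methyl group and is doubly bonded to C7. C7 carries the trifluoromethyl group and is singly bonded to C5. C5 carries one hydrogen and the formal negative charge. N6 carries the formal positive charge and is triply bonded to C8, and C8 carries the cyclopropyl group.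

Which bonds change their drawn order? C7-N4 drops to a single bond. C5-C7 rises to a double bond. The triple bond C8-N6 becomes a double bond.

What is new in the product? C8-N4 closes a five-membered ring of N4, C7, C5, N6 and C8, and both formal charges are gone. N4 now bears three single bonds, to its methyl group, C7 and C8. C8 is now bonded to both ring nitrogens.

Both barriers count from the reactant at its lowest located minimum, at B3LYP-D3(BJ)/def2-SVP, with geometries and harmonic frequencies of that level, as an ideal gas at 298.15 K and 1 atm; in this class one molecule passes through the saddle point.

The Gibbs free energy of activation is the electronic barrier plus the changes in zero-point energy and thermal enthalpy, plus the entropy term, which is minus the temperature times the change in entropy.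

This step's correction, +0.3 kcal/mol, is the barrier in free energy, 2.2 kcal/mol, less the electronic barrier, 1.9 kcal/mol.

One molecule keeps its translation and nearly all its rotation: the entropy term alone comes to +1.0 kcal/mol.

+0.6 kcal/mol is the median correction over 77 of the class's steps, and +0.1 kcal/mol to +1.2 kcal/mol holds four in five of them; the step told here lies inside that range.

Expect a further step's barrier in free energy to be its electronic barrier plus 0.6 kcal/mol, with a margin of 0.6 kcal/mol, as in at least four of five counted steps of the class.

Applied here the rule yields 2.5 kcal/mol, the calculation 2.2 kcal/mol; that leaves 0.3 kcal/mol, which is inside the margin.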